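`COC[C@@H:4]1[CH2:3][CH:6]=[N:5]1>>COC/[CH:4]=[N:5]/[CH:6]=[CH2:3]`

`Fc1ccc([C@@H:4]2[CH2:3][CH:6]=[N:5]2)cc1>>Fc1ccc(/[CH:4]=[N:5]/[CH:6]=[CH2:3])cc1`

The two reactions drawn here belong to one class: read from left to right, each is a four-electron ring opening of a 1-azetine.

The two structures differ at one position: the group on C4, which is methoxymethyl in the methoxymethyl member and 4-fluorophenyl in the 4-fluorophenyl member. Each reactant is a four-membered ring of three carbons and one nitrogen, with one carbon-nitrogen double bond. Around that ring, C4 is a stereocentre bearing the group and one hydrogen, and it is joined to the methylene carbon C3 and to N5; C3 is joined to C6, and C6 carries one hydrogen and the double bond to N5. In both members C3-C4 breaks and the ring opens; no new bond forms between atoms that were unconnected. C3-C6 rises to a double bond, N5-C4 rises to a double bond, and C6-N5 drops to a single bond. The changed group sits directly on C4, an atom of the bond that breaks, and stays attached there. In the methoxymethyl member C4 is bonded to a methylene carbon that bears the methoxy oxygen; in the 4-fluorophenyl member C4 is bonded to the benzene ring carbon opposite the fluorine. Each product is an open-chain vinyl imine with the chain C3, C6, N5, C4: a terminal methylene at C3 and the group at the imine carbon C4.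

One set of geometries, from B3LYP-D3(BJ)/def2-SVP, serves both kinds of energy, and the harmonic frequencies come from there too; gaps of 1.0 kcal/mol or less are left uncalled; the zero of both barriers is the reactant at its lowest located minimum; the level and the medium stay the same throughout: B3LYP-D3(BJ)/def2-SVP, in the gas phase; for the free energies every molecule counts as an ideal gas at 1 atm and 298.15 K. For the methoxymethyl member the barrier in electronic energy is 33.0 kcal/mol, for the 4-fluorophenyl member it is 25.5 kcal/mol, a gap of 7.5 kcal/mol with the 4-fluorophenyl member as the lower. In free energy the calculation gives 30.7 kcal/mol for the methoxymethyl member and 24.5 kcal/mol for the 4-fluorophenyl member: the two lie 6.2 kcal/mol apart, and the 4-fluorophenyl member has the lower barrier. The barriers move by -2.3 kcal/mol for the methoxymethyl member and by -1.0 kcal/mol for the 4-fluorophenyl member between electronic energy and free energy; taken as the 4-fluorophenyl member's barrier less the methoxymethyl member's, the gap is -7.5 kcal/mol in electronic energy and -6.2 kcal/mol in free energy, a move of 1.3 kcal/mol. With 399 pairs of 336 reactions of this class counted, the sizes of the moves have these medians: 1.6 kcal/mol for a barrier, 0.3 kcal/mol for a gap; for eight of ten gaps the move is 0.7 kcal/mol or less; the order that is called in electronic energy, in 266 pairs, stands in free energy in 251, is turned round in none and is too close to call in 15; this pair is one of those counted. Should a further pair of this class come up, carry the gap over from electronic energy to free energy unchanged and allow 0.7 kcal/mol, which covers eight cases of ten; against a gap's 0.3 kcal/mol, a barrier's own median move is 1.6 kcal/mol: twice as much or more; none of these numbers says how accurate the harmonic treatment is. This pair's own move of the gap, 1.3 kcal/mol, lies beyond the 0.7 kcal/mol that covers eight cases of ten; the pair's order holds: the 4-fluorophenyl member has the lower barrier in electronic energy and in free energy.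

How often such an estimate holds was counted on some computed cases of the class; for further cases it may hold less often.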